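`O=[N+]([O-])c1cccc([C:4]2=[C:3](C(F)(F)F)[CH2:7][C:6](=[O:8])[CH2:9]2)c1>>[O+:8]#[C-:6].O=[N+]([O-])c1cccc([C:4](=[CH2:9])[C:3](C(F)(F)F)=[CH2:7])c1`

`FC(F)(F)[C:3]1=[C:4](c2ncco2)[CH2:9][C:6](=[O:8])[CH2:7]1>>[O+:8]#[C-:6].FC(F)(F)[C:3]([C:4](c1ncco1)=[CH2:9])=[CH2:7]`

One class holds both reactions shown: taken from left to right as drawn, either one is a cheletropic loss of carbon monoxide from a cyclic ketone to a diene.

The 3-nitrophenyl member and the oxazol-2-yl member share one skeleton. On the left-hand side of each stands a single molecule, a five-membered ring ketone with a trifluoromethyl group. Its ring runs C3, C4, C9, C6, C7 and back to C3, with O8 on C6, the trifluoromethyl group on C3 and a double bond between C4 and C3. On the right-hand side of each stand two molecules: carbon monoxide, made up of C6 and O8, and an open-chain diene, C9, C4, C3, C7, with C9 and C7 as its methylene ends. In both reactions C9-C6 and C7-C6 are gone from the right-hand side. C9-C4 rises to a double bond. C3-C7 rises to a double bond. C4-C3 drops to a single bond. C6-O8 is a double bond on the left-hand side and a triple bond on the right-hand side.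

The one group that is changed stands on C4. The 3-nitrophenyl member carries a benzene ring with a nitro group; the oxazol-2-yl member carries a five-membered ring holding one oxygen and one nitrogen. On the left-hand side this group is bonded directly to C4, an atom whose bonds change, with C9 between C4 and C6. On the right-hand side it is bonded to C4 again, an inner carbon of the diene, next to C9 and C3.

One definition serves both members: right-hand side less left-hand side, taken between the separate, relaxed molecules of the two sides; the four numbers rest on the structures optimised at B3LYP-D3(BJ)/def2-SVP, on which the harmonic frequencies are computed at the same level; reaction energies are ranked with their signs, the more negative being the lower, and not ranked at 1.0 kcal/mol or less apart; the reaction energies compared come from the single level B3LYP-D3(BJ)/def2-SVP, for the gas phase; each free energy is that of ideal gases at 1 atm and 298.15 K; one molecule ends as two in both reactions: translation and rotation are gained at the cost of vibration, a gain of entropy that the free energy counts and the electronic energy does not. The 3-nitrophenyl member has a reaction energy of 32.1 kcal/mol in electronic energy, the oxazol-2-yl member one of 34.3 kcal/mol: the 3-nitrophenyl member is lower in reaction energy by 2.2 kcal/mol. In free energy the 3-nitrophenyl member shows a reaction energy of 17.4 kcal/mol, the oxazol-2-yl member one of 19.5 kcal/mol; the difference comes to 2.1 kcal/mol, and the lower value belongs to the 3-nitrophenyl member. The difference, the oxazol-2-yl member's reaction energy less the 3-nitrophenyl member's, is what a formal exchange would cost or give: the oxazol-2-yl member's reaction forwards together with the 3-nitrophenyl member's backwards. On going from electronic energy to free energy the reaction energy of the 3-nitrophenyl member shifts by -14.7 kcal/mol, the one of the oxazol-2-yl member by -14.8 kcal/mol: the difference goes from +2.2 kcal/mol to +2.1 kcal/mol, a change of 0.1 kcal/mol. The count for this class covers 320 pairs built from 264 reactions: one reaction energy shifts by 14.8 kcal/mol and a pair's difference by 0.3 kcal/mol (median sizes); in eight pairs out of ten the difference changes by 0.7 kcal/mol at most; 192 pairs can be ranked in electronic energy, and in free energy the ranking is unchanged in 163, reversed in none and lost, as too close, in 29; this pair is part of that count. On a further pair from this class, carry the difference in electronic energy over unchanged; eight times out of ten the difference in free energy lies within 0.7 kcal/mol of that; in 163 of the 192 ranked pairs the lower member stays the same; for a single reaction energy the median shift is 14.8 kcal/mol, two times the difference's 0.3 kcal/mol or more; whether the harmonic treatment is right in itself, these counts do not say. Held against that rule, this pair's difference changes by 0.1 kcal/mol, within the rule's 0.7 kcal/mol; in electronic energy as in free energy, the lower reaction energy belongs to the 3-nitrophenyl member.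

How often such an estimate holds was counted on some computed cases of the class; for further cases it may hold less often.

With the geometries unchanged, a better level, ωB97M-V/def2-TZVP, gives electronic reaction energies of +25.6 kcal/mol for the 3-nitrophenyl member and +27.4 kcal/mol for the oxazol-2-yl member.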